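The alcohol `FC(F)[CH2:4][OH:9]` carries its hydroxyl group, O9-H9, on C4, which also holds H4, and the carbon next to C4 bears two fluorines. The imine `C/[N:5]=[CH:2]/C1OCCO1` has a methyl group on N5, and C2 is joined to a ring. That ring has five members, two of them oxygen atoms. What do these two molecules do to each other as drawn?

As drawn, the reaction runs `FC(F)[CH2:4][OH:9].C/[N:5]=[CH:2]/C1OCCO1>>FC(F)[CH:4]=[O:9].C[NH:5][CH2:2]C1OCCO1`. As drawn, from left to right, this step is an uncatalysed transfer of two hydrogens from an alcohol to an imine. Two bonds form, H4-C2 and H9-N5, and two break, H4-C4 and O9-H9. In the drawn products C4-O9 rises to a double bond, and C2-N5 drops to a single bond.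

How high is the pass between the two ends of this step? A height needs a convention. In this account, energies are given in electronic energy at ωB97M-V/def2-TZVP//B3LYP-D3(BJ)/def2-SVP in the gas phase and a barrier is counted from the separated molecules, unless something else is named. The step faces a barrier of 28.1 kcal/mol above the separated molecules, in electronic energy at ωB97M-V/def2-TZVP//B3LYP-D3(BJ)/def2-SVP in the gas phase.

From where else can the same saddle point be counted? The two partners also form a complex, and this minimum offers a second starting point. Seen from there, the saddle point carries a barrier of 38.8 kcal/mol above the complex of the two partners, in electronic energy at ωB97M-V/def2-TZVP//B3LYP-D3(BJ)/def2-SVP in the gas phase.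

How far apart do the two zeros lie at the level of the geometries? Counted from the complex of the two partners the barrier in electronic energy at B3LYP-D3(BJ)/def2-SVP in the gas phase is 17.2 kcal/mol higher than counted from the separated molecules. Keep basis-set superposition in mind: with a double-zeta basis, partners that sit close use each other's basis functions, so the complex and the saddle point both come out a few kcal/mol too low relative to the separated molecules.

What becomes of the barrier when the structures stay and the level changes? Level after level on the same structures (the saddle point and the minima on both sides, from B3LYP-D3(BJ)/def2-SVP), the barrier in electronic energy above the separated molecules in the gas phase reads 15.2 kcal/mol at B3LYP-D3(BJ)/def2-SVP, 25.4 kcal/mol at B3LYP/6-31G(d), 17.6 kcal/mol at B3LYP-D3(BJ)/6-31G(d), 25.5 kcal/mol at ωB97X-D/6-311+G(d,p) and 28.1 kcal/mol at ωB97M-V/def2-TZVP. The shifts against the level of the geometries can be taken one at a time. First, going from B3LYP-D3(BJ)/def2-SVP to B3LYP/6-31G(d)//B3LYP-D3(BJ)/def2-SVP, in electronic energy in the gas phase, raises the barrier, counted from the separated molecules, by 10.2 kcal/mol. Second, going from B3LYP-D3(BJ)/def2-SVP to B3LYP-D3(BJ)/6-31G(d)//B3LYP-D3(BJ)/def2-SVP, in electronic energy in the gas phase, raises the barrier, counted from the separated molecules, by 2.4 kcal/mol. Third, going from B3LYP-D3(BJ)/def2-SVP to ωB97X-D/6-311+G(d,p)//B3LYP-D3(BJ)/def2-SVP, in electronic energy in the gas phase, raises the barrier, counted from the separated molecules, by 10.3 kcal/mol.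

Where does the step lead once the saddle point is passed? The path has an 8.0 kcal/mol reaction energy between the minima at the two ends of the path, in electronic energy at B3LYP-D3(BJ)/def2-SVP in the gas phase. It also has a 7.8 kcal/mol reaction energy between the minima at the two ends of the path, in electronic energy at ωB97M-V/def2-TZVP//B3LYP-D3(BJ)/def2-SVP in the gas phase.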